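In `C/[N:5]=[C:7](/C)[N:2](O)[CH:3]=O>>C[N:5]([CH:3]=O)/[C:7](C)=[N:2]\O` you have to make N5-C3 and break C3-N2. The steps of one class all share one pattern of changing bonds between the same elements; in this step a carbon-nitrogen bond forms, a carbon-nitrogen bond breaks, a carbon-nitrogen single bond becomes a double bond and a carbon-nitrogen double bond becomes a single bond; the members are steps that start from one molecule, taken from two public data sets and computed anew. Membership goes by the changing bonds and by which of them share an atom, not by what else the molecule bears; the largest member has 9 non-hydrogen atoms.

What are you looking at on the left? The reactant is a single open-chain molecule with eight non-hydrogen atoms, and the product is an isomer of it, with one molecule going in and one coming out. Start at C7: it carries a methyl group, a double bond to N5 and a single bond to N2. What sits on the two nitrogens? N5 bears a methyl group. N2 bears a hydroxyl group and a formyl group, whose carbon is C3, and C3 carries one hydrogen and a double bond to its oxygen. Both nitrogens are joined to C7, with that one carbon between them. Which group changes its place? The formyl group passes from N2 to N5. Meanwhile C7-N2 rises to a double bond and N5-C7 drops to a single bond. How large is the ring at the saddle point? There the reacting atoms N5, C7, N2 and C3 form a ring of four atoms. What is new in the product? N5 now bears C3 beside its methyl group, and N2 bears its hydroxyl group and a double bond to C7.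

Geometries from B3LYP-D3(BJ)/def2-SVP; on them electronic energies in the gas phase, barriers from the minimum at the reactant end of the path. Between B3LYP/def2-SVP and B3LYP-D3(BJ)/def2-SVP this step's barrier moves by -0.8 kcal/mol: from 64.0 kcal/mol to 63.2 kcal/mol. That move has a median of 0.0 kcal/mol in its class (83 steps computed alike) and runs from -0.8 kcal/mol to +0.7 kcal/mol in eight of ten: this step lies at the lower edge of that span. In the median the class hardly moves, by 0.0 kcal/mol: what matters is the allowance; what carries over to a next step computed alike is the barrier at B3LYP/def2-SVP plus the class's median, with an allowance of 0.8 kcal/mol, as an estimate of the barrier at B3LYP-D3(BJ)/def2-SVP: eight of ten or more of the counted steps lay inside. Left as it stands, this step's 64.0 kcal/mol at B3LYP/def2-SVP lies 0.8 kcal/mol from its barrier at B3LYP-D3(BJ)/def2-SVP; adding the median gives 64.0 kcal/mol and leaves 0.8 kcal/mol: within the allowance. The 83 steps counted include this step.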